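`C[Si](C)(C)C[C:5]1=[C:6](C)[CH2:3][C:2](=[O:4])[CH2:7]1`

The bonds to account for are C7-C2, C3-C2, C7-C5, C6-C3, C2-O4 and C5-C6, all of them in the reaction `C[Si](C)(C)C[C:5]1=[C:6](C)[CH2:3][C:2](=[O:4])[CH2:7]1>>C[Si](C)(C)C[C:5]([C:6](C)=[CH2:3])=[CH2:7].[C-:2]#[O+:4]`. As drawn, from left to right, this step is a cheletropic loss of carbon monoxide from a cyclic ketone to a diene.

The reactant `C[C:6]1=[C:5](C[Si](C)(C)C)[CH2:7][C:2](=[O:4])[CH2:3]1` has a five-membered carbon ring, made up of C2, C3, C6, C5 and C7 in that order. C2 is the carbonyl carbon and bears O4 through a double bond. Its two ring neighbours, C3 and C7, are methylene carbons, each with two hydrogens. Opposite C2 lie C5 and C6, which share the one carbon-carbon double bond of the ring. C3 is attached to C6, and C7 is attached to C5, so C2 stands one methylene carbon away from the alkene on either side. C6 carries a methyl group. C5 carries a methylene group that leads to a silicon atom with three methyl groups on it.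

Both bonds that break, C7-C2 and C3-C2, are bonds of C2 to its ring neighbours, and no new sigma-type link between atoms is drawn anywhere in the step. C2 departs with O4 as carbon monoxide, `[C-:2]#[O+:4]`, in which C2-O4 rises to a triple bond and C2 now bears O4 alone. The ring is gone in the open-chain product `[CH2:3]=[C:6](C)[C:5](=[CH2:7])C[Si](C)(C)C`. There, C7-C5 rises to a double bond, C6-C3 rises to a double bond, and C5-C6 drops to a single bond between them, with C3 and C7 as the two methylene ends of the diene. C5 still bears the silicon-carrying group and C6 the methyl group.

The geometries come from B3LYP-D3(BJ)/def2-SVP; the barriers, electronic energies in the gas phase, count from the reactant at its lowest located minimum. The barrier of this step: 56.3 kcal/mol at M06-2X/def2-TZVP; 58.6 kcal/mol at ωB97M-V/def2-TZVP; the move, +2.3 kcal/mol. The class's own record, 378 steps computed alike: a median move of +2.4 kcal/mol, eight of ten from +2.0 kcal/mol to +2.7 kcal/mol: this step lies inside that span. The barrier at M06-2X/def2-TZVP with the class's median added came within 0.4 kcal/mol of the barrier at ωB97M-V/def2-TZVP in eight of ten or more of these steps: allow for as much on a next step of the class. Tried on this step: 58.7 kcal/mol expected, 58.6 kcal/mol found at ωB97M-V/def2-TZVP: off by 0.1 kcal/mol, inside the allowance.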